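I take the structures as drawn: `FC(c1cc(cc(c1)NC(=O)Cc1ncc(N(C(=O)c2ncsc2)C[CH:6]=[CH2:4])[c:7]c1)C(F)(F)F)(F)F>>s1cc(nc1)C(=O)N1c2[c:7](cc(CC(=O)Nc3cc(C(F)(F)F)cc(C(F)(F)F)c3)nc2)[C@@H:6]([CH2:4])C1`

C7 is a carbon of the pyridine ring. It carries no hydrogen and no substituent, and the open valence sits there. The ring carbon next to C7 bears an amide nitrogen. That nitrogen holds two further groups: a carbonyl group leading to a thiazole ring, and the allyl chain. In the chain, a methylene links the nitrogen to C6, and C6 is double-bonded to the terminal carbon C4. Elsewhere on the pyridine ring sits a side chain with a second amide and an aryl ring with two trifluoromethyl groups. I set that chain aside.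

The change drawn is an attack of an aryl radical on an allyl group that closes a five-membered ring.

Now the bonds. C6-C7 forms. C4-C6 falls to a single bond. In the product, the open valence sits on C4, a methylene carbon outside the new ring.

I have three questions. How far apart are C6 and C7 at the saddle point? What has happened to C4-C6 there? How high does the barrier lie?

The transition state has C6-C7 measuring 2.28 Å at the transition state and a C4-C6 distance of 1.35 Å at the saddle point. Beside that I put the reactant, with a C4-C6 separation of 1.32 Å at the reactant end. The product shows a C6-C7 length of 1.51 Å in the path's last minimum and a C4-C6 distance of 1.48 Å at the path's end.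

I turn to the energy. Here, energies are gas-phase electronic energy, measured from the reactant-side minimum. Both geometries and energies were obtained with a neural network potential, OrbMol v2.

The step faces a 2.3 kcal/mol barrier. The path started from a single starting conformer.

Where does the step finish? I write down a reaction energy of -34.1 kcal/mol, from the first minimum to the last. The potential approximates ωB97M-V in def2-TZVPD.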